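At the reactant end of the path stands `c1cnccn1`, a six-membered ring of four carbon atoms and two nitrogen atoms, written with labels as `[n:6]1[cH:4][cH:5][n:2][cH:8][cH:7]1`. Going round the ring, N6 is bonded to C4, C4 to C5, C5 to N2, N2 to C8, C8 to C7, and C7 back to N6. The two nitrogen atoms lie opposite each other, and each carbon carries one hydrogen. C5 and C7 also lie opposite each other across the ring and are not bonded in the reactant.

The product is `C1=N[C@H]2C=N[C@@H]12`, with labels `[N:6]1=[CH:4][C@@H:5]2[N:2]=[CH:8][C@H:7]12`. Its drawing contains one bond that the reactant lacks: C5-C7 forms. This bond divides the six-membered ring into two four-membered rings that share the C5-C7 edge. One ring holds N6, C4, C5 and C7, the other holds N2, C8, C7 and C5. In the product C4-N6 is drawn as a double bond, and so is C8-N2. The bonds C5-C4, C5-N2, N6-C7 and C7-C8 are drawn as single bonds there, and C5 and C7 have become stereocentres. At the transition state the reacting atoms form a ring of four atoms.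

The drawings leave several matters open. How long is C5-C7 at the points of the path where the bonds change, and what bond order does it carry there? Where on that stretch does the transition state lie? Do the bonds change in one stage or in several? How high is the barrier?

Two conventions are needed for what comes next. For the bonding, bond orders are Wiberg bond orders in the IAO basis and charges are IAO charges. For the energies, the level is B3LYP-D3(BJ)/def2-SVP in the gas phase and the energies are given in electronic energy, unless something else is named; a barrier is counted from the minimum at the reactant end of the path.

The place to look near the start of the stretch is the distance across the ring between C5 and C7. The calculation gives that at 5% of the stretch of the path in which the bonds change the electronic energy at B3LYP-D3(BJ)/def2-SVP in the gas phase is 94.0 kcal/mol above the minimum at the reactant end of the path, with C5-C7 at 2.20 Å (bond order 0.19).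

The next thing to look at is the same contact at the middle of the stretch, again with its length, its bond order and the energy. There the calculation gives that at 50% of that stretch the energy is 102.2 kcal/mol, with C5-C7 at 1.93 Å (bond order 0.56).

On the progress of the new bond, the calculation finds that C5-C7 reaches half of its change at 50% of the stretch of the path in which the bonds change. As to the saddle point, the transition state comes at 50% of that stretch, and judged by how far the bond changes have come, the transition state is central. On the question of sequence among the seven changing bonds, the calculation finds that along the path the bonds change in one stage.

What remains is the height of the barrier. For the path itself the calculation gives a barrier of 102.2 kcal/mol in electronic energy above the minimum at the reactant end of the path at B3LYP-D3(BJ)/def2-SVP in the gas phase. Single-point energies on the same geometries give a barrier of 95.6 kcal/mol in electronic energy above the minimum at the reactant end of the path at ωB97M-V/def2-TZVP//B3LYP-D3(BJ)/def2-SVP in the gas phase.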